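`C[N+:4](C)([CH2:2][CH3:1])[CH-:5]c1ccc(F)cc1`

Which of the bonds H1-C5, H1-C1 and C2-N4 has to be made, and which broken, in `C[N+:4](C)([CH2:2][CH3:1])[CH-:5]c1ccc(F)cc1>>[CH2:1]=[CH2:2].C[N:4](C)[CH2:5]c1ccc(F)cc1`?

The step drawn here, read from left to right, is an alpha',beta elimination of a free ammonium ylide over five centres, the ylide carbon taking the beta hydrogen, giving an alkene and a tertiary amine.

H1-C5 is the new bond on the product side. H1-C1 and C2-N4 are gone from it. H1 passes from C1 to C5, and C1-C2 rises to a double bond.

What stands on the left side? It is a single molecule, the ammonium ylide `[CH3:1][CH2:2][N+:4](C)(C)[CH-:5]c1ccc(F)cc1`. N4 bears the formal positive charge and four carbons: two methyl groups, C2 of the ethyl group, and the ylide carbon C5. C5 bears the formal negative charge, one hydrogen and a phenyl ring with fluorine at its para position. C1, the methyl end of the ethyl group, carries three hydrogens, and H1 is one of them.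

What stands on the right side? There are two separate molecules, both without formal charges. The alkene is ethene, `[CH2:1]=[CH2:2]`, made of C1 and C2 with two hydrogens on each. The tertiary amine is `C[N:4](C)[CH2:5]c1ccc(F)cc1`, in which N4 bears its two methyl groups and C5. C5 there carries two hydrogens, the former H1 among them, and the fluorinated ring.

Each reaction energy is taken between the separate, relaxed molecules of the two sides; all energies are electronic energies in the gas phase; one set of geometries, optimised at B3LYP-D3(BJ)/def2-SVP, serves both levels.

This step's reaction energy reads -36.4 kcal/mol at B3LYP/def2-SVP and -28.5 kcal/mol at B3LYP-D3(BJ)/def2-SVP, a shift of +7.9 kcal/mol.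

For this class (34 counted steps), shifts run from +6.8 kcal/mol to +7.9 kcal/mol in eight cases of ten, with a median of +7.7 kcal/mol; this step, one of those counted, lies at the upper end of that span.

With a further step of this class in hand, the class's rule gives its reaction energy at B3LYP-D3(BJ)/def2-SVP as the one at B3LYP/def2-SVP plus 7.7 kcal/mol, give or take 0.9 kcal/mol, as far as that span reaches from the median; the margin is on the shift between the two levels alone, not on how accurate either level is.

On this step: -36.4 kcal/mol plus 7.7 kcal/mol gives -28.7 kcal/mol; the value computed at B3LYP-D3(BJ)/def2-SVP is -28.5 kcal/mol; 0.2 kcal/mol apart, inside the margin.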